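`N#CC[C:5](CC#N)=[S+:1][O-:3].C[C:8]#[C:7]Br`

Start with the partners as drawn. In `N#CC[C:5](CC#N)=[S+:1][O-:3]` the carbon C5 carries two cyanomethyl arms and is double-bonded to S1, and S1 carries O3, with a positive formal charge on sulfur and a negative one on oxygen. The other partner is an alkyne: C8 bears a methyl group, and C7 bears the group that changes, bromo in `C[C:8]#[C:7]Br` and oxazol-2-yl in `C[C:8]#[C:7]c1ncco1`. Two bonds form, C5-C8 and O3-C7, while C5-S1 drops to a single bond and C7-C8 to a double bond, so a five-membered ring closes through C5, S1, O3, C7 and C8. The varied group sits directly on an atom that gains a bond.

What should that group do to the barrier? The forecaster reasoned that the bond at C5 would form ahead of the bond at O3. It pictured C7 with a developing charge that would want help from its group. The oxazol-2-yl ring was thought to conjugate with the triple bond and spread that charge onto its nitrogen. The forecaster argued that bromine would give no such conjugation and that its lone pairs would repel the incoming O3. The forecaster expected the oxazol-2-yl member to have the lower barrier, and it guessed a figure for the gap.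

Barriers are counted from the complex of the two partners; unless something else is named they are given in electronic energy, in the gas phase, at ωB97M-V/def2-TZVP//B3LYP-D3(BJ)/def2-SVP. The blind forecast that the oxazol-2-yl member would have the lower barrier does not hold: the barrier in electronic energy above the complex of the two partners at ωB97M-V/def2-TZVP//B3LYP-D3(BJ)/def2-SVP in the gas phase for the oxazol-2-yl member, 33.3 kcal/mol, is higher than that for the bromo member, 31.4 kcal/mol. On the size of the gap, the blind forecast of 3.0 kcal/mol for the gap by which the oxazol-2-yl member would lie below the other, both barriers taken in electronic energy above the complex of the two partners at ωB97M-V/def2-TZVP//B3LYP-D3(BJ)/def2-SVP in the gas phase, came out 4.9 kcal/mol too large.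

Member against member, the barrier in electronic energy above the complex of the two partners at ωB97M-V/def2-TZVP//B3LYP-D3(BJ)/def2-SVP in the gas phase of the oxazol-2-yl member lies 1.9 kcal/mol above that of the bromo member.

How do the two transition states look at the bonds that form? The varied group stands on C7. The bond to look at now is O3-C7. O3-C7 at the transition state of the oxazol-2-yl member, 2.43 Å, is longer than that bond at the transition state of the bromo member, 2.16 Å. At the other end of the new ring stands C5-C8: C5-C8 at the transition state of the oxazol-2-yl member, 2.10 Å, is shorter than that bond at the transition state of the bromo member, 2.34 Å.

How far have those bonds come? Bond orders are Wiberg bond orders in the IAO basis, at B3LYP-D3(BJ)/def2-SVP. In the calculation, the mean share of their change in bond order that the two forming bonds have made at the transition state of the bromo member, 28%, and that at the transition state of the oxazol-2-yl member, 31%, are about the same. At the transition state of the oxazol-2-yl member, C5-C8 is further along than O3-C7.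

How evenly do the bonds change? The synchronicity at the transition state of the bromo member, 0.91, is larger than that at the transition state of the oxazol-2-yl member, 0.61. As for the place on the path, the transition state is early in both members.

Where does the step end? The reaction energy in electronic energy between the minima at the two ends of the path at ωB97M-V/def2-TZVP//B3LYP-D3(BJ)/def2-SVP in the gas phase for the bromo member, -49.7 kcal/mol, is lower than that for the oxazol-2-yl member, -42.5 kcal/mol.

Does the C5-C8 distance at the transition state go along with the barrier in this pair?

In this pair the lower barrier in electronic energy above the complex of the two partners at ωB97M-V/def2-TZVP//B3LYP-D3(BJ)/def2-SVP in the gas phase goes with the longer C5-C8 distance at the transition state.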